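`FC(F)(F)/[CH:4]=[CH:7]/[CH:5]=[CH2:9].O=C[C:3](Br)=[CH2:2]`

Six carbons carry all the change in this cycloaddition: C9, C5, C7 and C4 of the diene `C=C/C=C/C(F)(F)F`, and C2 and C3 of the bromoacrolein `C=C(Br)C=O`. At the saddle point these reacting atoms form a ring of six atoms, with the diene s-cis and the approach exo. With labels, the step is `FC(F)(F)/[CH:4]=[CH:7]/[CH:5]=[CH2:9].O=C[C:3](Br)=[CH2:2]>>O=C[C@@:3]1(Br)[C@H:4](C(F)(F)F)[CH:7]=[CH:5][CH2:9][CH2:2]1`.

Reading the drawn structures is simple bookkeeping. C9-C2 forms between the two methylene ends. C4-C3 forms between the carbon that bears the trifluoromethyl group and the carbon that bears both bromine and the aldehyde group. C9-C5 drops to a single bond, C7-C4 drops to a single bond, and C2-C3 drops to a single bond. C5-C7 rises to a double bond. The product `O=C[C@:3]1(Br)[CH2:2][CH2:9][CH:5]=[CH:7][C@H:4]1C(F)(F)F` is a cyclohexene in which C3 and C4 are neighbouring stereocentres.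

The saddle point and the minima on both sides were optimised at B3LYP-D3(BJ)/def2-SVP in the gas phase. Every other level named below is a single point on those same structures. What a synthetic chemist wants from such a result is plain. How high is the barrier? How much energy does ring closure release? And how does each number depend on the level that stands behind it?

One convention before any number: energies are given in electronic energy at B3LYP-D3(BJ)/def2-SVP in the gas phase, unless something else is named, and a barrier is counted from the separated molecules. At the level of the geometries the step has a barrier in electronic energy above the separated molecules at B3LYP-D3(BJ)/def2-SVP in the gas phase that comes to 9.4 kcal/mol. Ring closure comes with a reaction energy of -45.1 kcal/mol in electronic energy between the separate, relaxed molecules of the two sides at B3LYP-D3(BJ)/def2-SVP in the gas phase.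

The first change keeps the name of the functional and exchanges the basis set. The saddle point then has a barrier in electronic energy above the separated molecules at B3LYP-D3(BJ)/def2-TZVP//B3LYP-D3(BJ)/def2-SVP in the gas phase that comes to 14.4 kcal/mol. As a shift, set against B3LYP-D3(BJ)/def2-SVP, B3LYP-D3(BJ)/def2-TZVP//B3LYP-D3(BJ)/def2-SVP raises the barrier, counted from the separated molecules, by 5.1 kcal/mol, both in electronic energy in the gas phase. For the product side the calculation gives a reaction energy of -34.9 kcal/mol in electronic energy between the separate, relaxed molecules of the two sides at B3LYP-D3(BJ)/def2-TZVP//B3LYP-D3(BJ)/def2-SVP in the gas phase.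

Next comes a level with that same triple-zeta basis set and another functional. Here the result is a barrier in electronic energy above the separated molecules at M06-2X/def2-TZVP//B3LYP-D3(BJ)/def2-SVP in the gas phase that comes to 17.1 kcal/mol. In terms of the shift, set against B3LYP-D3(BJ)/def2-SVP, M06-2X/def2-TZVP//B3LYP-D3(BJ)/def2-SVP raises the barrier, counted from the separated molecules, by 7.7 kcal/mol, both in electronic energy in the gas phase. The product side shows a reaction energy of -43.3 kcal/mol in electronic energy between the separate, relaxed molecules of the two sides at M06-2X/def2-TZVP//B3LYP-D3(BJ)/def2-SVP in the gas phase.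

The remaining level returns to the basis set of the geometries and pairs it with a third functional. What does it make of the same approach of C9 to C2 and of C4 to C3? It yields a barrier in electronic energy above the separated molecules at PBE0-D3(BJ)/def2-SVP//B3LYP-D3(BJ)/def2-SVP in the gas phase that comes to 7.6 kcal/mol. Against the starting level, set against B3LYP-D3(BJ)/def2-SVP, PBE0-D3(BJ)/def2-SVP//B3LYP-D3(BJ)/def2-SVP lowers the barrier, counted from the separated molecules, by 1.8 kcal/mol, both in electronic energy in the gas phase. The closure of the cyclohexene is assigned a reaction energy of -54.8 kcal/mol in electronic energy between the separate, relaxed molecules of the two sides at PBE0-D3(BJ)/def2-SVP//B3LYP-D3(BJ)/def2-SVP in the gas phase.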